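Which bonds have to be made in this reaction, `O=C1CC[N+:2](=[CH2:6])[N-:3]1.C1CC1[C:1]#[CH:8]>>O=C1CC[N:2]2[CH2:6][CH:8]=[C:1](C3CC3)[N:3]12`? Two of them: C6-C8 and N3-C1. The step drawn here, read from left to right, is a 1,3-dipolar cycloaddition of an azomethine imine to an alkyne. What are you looking at on the left? One molecule is a five-membered ring of N2, N3, a carbonyl carbon and two methylene carbons. N2 carries the positive formal charge and a double bond to C6, a methylene carbon outside the ring. N3 carries the negative formal charge and is bonded to N2 and to the carbonyl carbon. The other molecule is a terminal alkyne: C8 bears one hydrogen, and C1 bears a cyclopropyl group. What else changes in the drawing? C6-N2 drops to a single bond, and C8-C1, a triple bond in the alkyne, is a double bond in the product. The product carries neither formal charge, and you can trace a new five-membered ring through N2, C6, C8, C1 and N3, fused to the original ring at N2 and N3. The geometries are those optimised in the gas phase, and a solvent model enters by single-point energies on them; the barriers told here are electronic energies, all at B3LYP-D3(BJ)/def2-SVP; each barrier stands above the separated molecules. In a conductor-like polarizable continuum model of acetonitrile this step's barrier is 9.0 kcal/mol; in the SMD (solvation model based on density) continuum model of acetonitrile it is 8.6 kcal/mol, and the shift is -0.4 kcal/mol. Taking the 207 counted steps of the class together, the shifts centre on a median of -0.7 kcal/mol, with eight of ten inside -1.3 kcal/mol to -0.3 kcal/mol; this step belongs to those counted and lies within that span. If a further step of this class is in question, take 0.7 kcal/mol off the value in the conductor-like model of acetonitrile, and the result estimates that step's barrier in the SMD model of acetonitrile; the margin on that is 0.6 kcal/mol, the span's greatest distance from the median; the margin is as wide as the shift scatters in the class and says nothing of a model's accuracy; the margin of this class is larger than half of its median shift (0.6 kcal/mol against 0.7 kcal/mol): in eight of ten counted steps the barrier shifts the same way, by -1.3 kcal/mol at one end and -0.3 kcal/mol at the other. Taking this step as the case, 9.0 kcal/mol less 0.7 kcal/mol is 8.3 kcal/mol; computed in the SMD model of acetonitrile, the barrier is 8.6 kcal/mol, a distance of 0.3 kcal/mol, inside the margin; with nothing taken off the gap would be 0.4 kcal/mol.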